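You asked which bonds change in this step: `[CuH:1]<-1<-2(<-[CH:3]([C@H]3OC(N[C@@H]3c3ccc(OC)cc3)=O)=[CH2:4]1)<-[P](C)(C)CC[P]2(C)C>>[Cu:1]<-1(<-[P](C)(CC[P]1(C)C)C)[CH2:4][CH2:3][C@H]1OC(=O)N[C@@H]1c1ccc(OC)cc1`. In the drawing C3-H1 forms while Cu1-H1 and Cu1-C3 break. The step is an insertion of an alkene into a copper-hydrogen bond that leaves copper on the end carbon. Before any atom moves, read what the drawing puts on the metal. An arrow in the drawing shows a ligand atom that lends electrons to the metal, and arrows from neighbouring carbons stand for one side-on hold. At the start Cu1 holds bis(dimethylphosphino)ethane, and its two phosphorus atoms form a ring with the metal and the ethane bridge, each phosphorus also carrying two methyl groups. Cu1 also holds H1 as a hydride and holds C3-C4 side-on, and the metal carries nothing else. C4 is a terminal methylene carbon. C3 bears one hydrogen and a ring carbamate, and the ring carbon bonded to the carbamate nitrogen carries a methoxyphenyl group. In the drawn end, the phosphine ligand remains on Cu1, and C3 and C4 are both methylene carbons in a chain from Cu1 to the ring. The drawing leaves some matters open, and each deserves a question. Which carbon ends up bonded to Cu1? The drawing set the direction of addition, the calculation did not choose it, and the direction with Cu1 on C3 is not told here. Does the hydride go to another part of the molecule first? Whether the hydride would take another group of the molecule first was not examined. Which spin state applies? All three points were calculated with paired spins, as a singlet. Now we can turn to the shape at each point. Both energies and geometries were computed with the neural network potential OrbMol v2; the potential was trained to reproduce ωB97M-V/def2-TZVPD, and geometries and energies carry a correction from a small network, which learned at that level from related steps but from none that leave copper on the end carbon. Start with the hydrogen in motion. In the first minimum Cu1-H1 is 1.58 Å, at the saddle point 1.62 Å, and C3-H1 is 1.62 Å in the transition state. The carbons come next. In the first minimum Cu1-C3 is 2.15 Å, at the saddle point 2.10 Å, and C3-C4 passes from 1.36 Å in the first minimum to 1.42 Å at the saddle. The second minimum stays with its drawing. Bond lengths at the end are left out, as too few were checked. That leaves the energies. Gas-phase electronic energy is meant, counted from the starting minimum. Reaching the transition state costs an 11.1 kcal/mol barrier. A single starting conformer underlies the barrier. The end lies 13.9 kcal/mol below the start, and the second minimum faces an activation barrier of 25.0 kcal/mol for the way back. Zero-point energy is missing from the electronic energies, while a hydrogen moves in this step. Only this step of the cycle was calculated.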